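The question is which bonds change in the step `C[C:1](=O)[NH:4]C[C:7](N)=[O:3]>>C[C:1](=O)[O:3][C@:7]1(N)C[NH:4]1`, and what barrier the calculation gives for that step among the steps of its class. Two bonds have to be made and one has to be broken: N4-C7 forms, C1-O3 forms and N4-C1 breaks. C7-O3, a double bond in the reactant, drops to a single bond. Its class: steps of two public data sets, computed anew, in which bonds between the same elements form, break and change their order in the same pattern.

The reactant is one open-chain molecule with two amide groups, joined through a single methylene carbon. At one end stands the acetyl group: C1 carries a methyl group and a doubly bonded oxygen, and it is bonded to N4. N4 bears one hydrogen and is bonded to the methylene carbon. That carbon is bonded to C7, the carbonyl carbon of the second amide group. C7 carries an amino group, and its double bond goes to O3. The reacting atoms lie along one chain: C1, N4, the methylene carbon, C7, O3.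

In this step the acetyl group passes from N4 to O3, and N4 bonds to C7 across the methylene carbon. The methyl group and the doubly bonded oxygen on C1 stay in place, and so do the amino group on C7 and the hydrogen on N4. At the saddle point the reacting atoms C1, N4, C7 and O3 form a ring of four atoms. The product holds a new three-membered ring of N4, C7 and the methylene carbon, and a new ester link through O3. C7 now bears the amino group and O3 beside its two ring bonds, and C1 bears O3 in place of N4.

Barriers from the minimum at the reactant end of the path, in electronic energy, in the gas phase, on geometries optimised at B3LYP-D3(BJ)/def2-SVP. 79.7 kcal/mol at M06-2X/def2-TZVP, 79.1 kcal/mol at ωB97M-V/def2-TZVP: this step's barrier moves by -0.6 kcal/mol between the two. Of its class 96 steps are computed alike: for them that move has a median of -0.6 kcal/mol, and eight of ten lie between -2.4 kcal/mol and +0.5 kcal/mol: this step lies inside that span. A next step of this class computed alike: its barrier at M06-2X/def2-TZVP plus the class's median, give or take 1.8 kcal/mol, is what to expect at ωB97M-V/def2-TZVP: it held in eight of ten or more of these steps. On this step itself 79.7 kcal/mol with the median added gives 79.1 kcal/mol, 0.0 kcal/mol from the 79.1 kcal/mol at ωB97M-V/def2-TZVP: within that allowance; without the median added the miss is 0.6 kcal/mol; this step is itself among the 96 steps counted.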